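`C[C:9](=O)[N:6](C)/[C:1](C)=[N:7]/c1cccc([N+](=O)[O-])c1`

C9-N7 forms and C9-N6 breaks in the reaction `C[C:9](=O)[N:6](C)/[C:1](C)=[N:7]/c1cccc([N+](=O)[O-])c1>>C[C:9](=O)[N:7](c1cccc([N+](=O)[O-])c1)/[C:1](C)=[N:6]/C`. As drawn, from left to right, this step is a 1,3-shift of an acyl group between the two nitrogens of an amidine.

The reactant is a neutral molecule with an open-chain amidine unit. C1 bears a methyl group, a single bond to N6 and a double bond to N7. N6 carries three groups: a methyl group, C1 and the acetyl carbon C9. C9 is a carbonyl carbon, with a double bond to its oxygen and a methyl group as its third substituent. N7 has two neighbours, C1 and a phenyl ring, and that ring bears a nitro group meta to the ring carbon bonded to N7. The nitro group is drawn with a positive nitrogen and a negative oxygen, and these two formal charges cancel. The reacting atoms form a chain, C9, N6, C1 and N7 in that order, with N7 two bonds from N6 by way of C1 and three bonds from C9. The carbonyl group at C9, the methyl group on C1, the methyl group on N6 and the substituted phenyl ring on N7 stay as drawn on both sides of the reaction. C9-N6 breaks and C9-N7 forms, and in the same step N6-C1 rises to a double bond and C1-N7 drops to a single bond. In the product, which is an isomer of the reactant, N7 bears the acetyl group, the substituted phenyl ring and C1, while N6 bears its methyl group and the new double bond to C1.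

Gas phase, electronic energies, barriers from the reactant at its lowest located minimum; the geometries come from B3LYP-D3(BJ)/def2-SVP. This step's barrier reads 29.8 kcal/mol at B3LYP-D3(BJ)/def2-SVP and 29.9 kcal/mol at B3LYP-D3(BJ)/def2-TZVP, a move by +0.1 kcal/mol. Eight of ten of the 30 steps of its class computed alike show a move between -0.4 kcal/mol and +0.9 kcal/mol, with a median of +0.2 kcal/mol: this step lies inside that span. The class's median move, +0.2 kcal/mol, is small: what counts on a next step of this class computed alike is the allowance: the barrier at B3LYP-D3(BJ)/def2-SVP with the median added came within 0.7 kcal/mol of the barrier at B3LYP-D3(BJ)/def2-TZVP in eight of ten or more of these steps. For this step too the sum came within the allowance: 30.0 kcal/mol, 0.1 kcal/mol from its barrier at B3LYP-D3(BJ)/def2-TZVP.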